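On the left of `C/[C:9](=[N:1]\C1CC1)[N-:8][N+:2]#[C:3]C1OCCO1>>C[c:9]1[n:1](C2CC2)[c:3](C2OCCO2)[n:2][n:8]1`, a cyclopropyl group sits on N1, a methyl group sits on C9, and a dioxolane ring sits on C3. The negative charge is drawn on N8 and the positive charge on N2, the two atoms between C9 and C3. N1 and C3 are the two ends of this open chain. C3-N1 forms in this step, and the chain closes into the ring of the product. The cyclopropyl group then stands on a ring nitrogen, while the methyl group and the dioxolane ring stay on C9 and C3.

The step drawn here, read from left to right, is a ring closure of an N-imidoyl nitrile imine to a 4H-1,2,4-triazole.

The saddle point of this closure and the minima on both sides were optimised at B3LYP-D3(BJ)/def2-SVP in the gas phase. Every other level is a single point on those structures. How high is the barrier at the geometry's own level? Unless the sentence names something else, read every energy as electronic energy at B3LYP-D3(BJ)/def2-SVP in the gas phase and every barrier as measured from the reactant at its lowest located minimum. For the closure of the chain, the calculation finds a 6.8 kcal/mol barrier at B3LYP-D3(BJ)/def2-SVP in the gas phase, in electronic energy, above the reactant at its lowest located minimum.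

What do the other levels give for this same saddle point? The first single point yields a 7.3 kcal/mol barrier at B3LYP/6-31G(d)//B3LYP-D3(BJ)/def2-SVP in the gas phase, in electronic energy, above the reactant at its lowest located minimum. Swapping the basis set brings a 7.9 kcal/mol barrier at B3LYP/def2-SVP//B3LYP-D3(BJ)/def2-SVP in the gas phase, in electronic energy, above the reactant at its lowest located minimum. The next level in line comes to a 6.2 kcal/mol barrier at B3LYP-D3(BJ)/6-31G(d)//B3LYP-D3(BJ)/def2-SVP in the gas phase, in electronic energy, above the reactant at its lowest located minimum. Another basis set then gives a 7.1 kcal/mol barrier at B3LYP-D3(BJ)/def2-TZVP//B3LYP-D3(BJ)/def2-SVP in the gas phase, in electronic energy, above the reactant at its lowest located minimum. The last level in line, with a different functional, arrives at a 7.2 kcal/mol barrier at PBE0-D3(BJ)/def2-TZVP//B3LYP-D3(BJ)/def2-SVP in the gas phase, in electronic energy, above the reactant at its lowest located minimum.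

What separates the open chain from the closed ring? At the geometry's own level, the step has a reaction energy of -56.3 kcal/mol at B3LYP-D3(BJ)/def2-SVP in the gas phase, in electronic energy, between the reactant and the product, each at its lowest located minimum. The first single point assigns it a reaction energy of -56.1 kcal/mol at B3LYP/6-31G(d)//B3LYP-D3(BJ)/def2-SVP in the gas phase, in electronic energy, between the reactant and the product, each at its lowest located minimum. The second single point assigns it a reaction energy of -54.7 kcal/mol at B3LYP/def2-SVP//B3LYP-D3(BJ)/def2-SVP in the gas phase, in electronic energy, between the reactant and the product, each at its lowest located minimum. From the third comes a reaction energy of -57.7 kcal/mol at B3LYP-D3(BJ)/6-31G(d)//B3LYP-D3(BJ)/def2-SVP in the gas phase, in electronic energy, between the reactant and the product, each at its lowest located minimum. From the fourth comes a reaction energy of -54.3 kcal/mol at B3LYP-D3(BJ)/def2-TZVP//B3LYP-D3(BJ)/def2-SVP in the gas phase, in electronic energy, between the reactant and the product, each at its lowest located minimum. The last level in line closes the series with a reaction energy of -60.8 kcal/mol at PBE0-D3(BJ)/def2-TZVP//B3LYP-D3(BJ)/def2-SVP in the gas phase, in electronic energy, between the reactant and the product, each at its lowest located minimum.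

Back at the saddle point, how far does each single point stand from the geometry's own level? For the first single point, going from B3LYP-D3(BJ)/def2-SVP to B3LYP/6-31G(d)//B3LYP-D3(BJ)/def2-SVP, in electronic energy in the gas phase, moves the barrier, counted from the reactant at its lowest located minimum, by 0.5 kcal/mol: the two values count as about the same. For the second, going from B3LYP-D3(BJ)/def2-SVP to B3LYP/def2-SVP//B3LYP-D3(BJ)/def2-SVP, in electronic energy in the gas phase, raises the barrier, counted from the reactant at its lowest located minimum, by 1.1 kcal/mol. For the third, going from B3LYP-D3(BJ)/def2-SVP to B3LYP-D3(BJ)/6-31G(d)//B3LYP-D3(BJ)/def2-SVP, in electronic energy in the gas phase, moves the barrier, counted from the reactant at its lowest located minimum, by 0.6 kcal/mol: the two values count as about the same. For the fourth, going from B3LYP-D3(BJ)/def2-SVP to B3LYP-D3(BJ)/def2-TZVP//B3LYP-D3(BJ)/def2-SVP, in electronic energy in the gas phase, moves the barrier, counted from the reactant at its lowest located minimum, by 0.3 kcal/mol: the two values count as about the same. And for the last level in line, going from B3LYP-D3(BJ)/def2-SVP to PBE0-D3(BJ)/def2-TZVP//B3LYP-D3(BJ)/def2-SVP, in electronic energy in the gas phase, moves the barrier, counted from the reactant at its lowest located minimum, by 0.4 kcal/mol: the two values count as about the same.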